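`CN(C)C(=O)[CH2:3][C:8](=O)[CH:7]=[N+:2]=[N-:6]>>CN(C)C(=O)[CH2:3][CH:7]=[C:8]=O.[N:2]#[N:6]`

`O=[C:8]([CH:7]=[N+:2]=[N-:6])[CH2:3]C1OCCO1>>[N:6]#[N:2].O=[C:8]=[CH:7][CH2:3]C1OCCO1`

The two reactions shown share their class: either one, taken from left to right as drawn, is a Wolff rearrangement.

Common to both reactions is a chain of five labelled atoms, C3, C8, C7, N2 and N6, and the same set of bond changes along it. On the left-hand side of each reaction stands a single molecule, a diazo ketone: the methylene carbon C3 is bonded to the carbonyl carbon C8, C8 to the diazo carbon C7, C7 to N2, and N2 to N6. On the right-hand side of each stand two molecules, a ketene and dinitrogen. The new bond is C3-C7, and the C3-C8 and C7-N2 bonds are gone. C8-C7 rises to a double bond, and N2-N6, drawn double on the left-hand side, is drawn triple in dinitrogen. The one group that is changed is the substituent on C3: a dimethylcarbamoyl group in the dimethylcarbamoyl member, a 1,3-dioxolan-2-yl ring in the 1,3-dioxolan-2-yl member. That group sits directly on C3, an atom whose bonds change, on both sides of the reaction. Its neighbour across C3 is C8 on the left-hand side and C7 on the right-hand side.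

The same structures, those optimised at B3LYP-D3(BJ)/def2-SVP, are used at both levels; right-hand side less left-hand side, taken between the separate, relaxed molecules of the two sides: that is either member's reaction energy; neither the kind of energy nor the medium changes: each number is an electronic reaction energy in the gas phase; reaction energies are ranked with their signs, the more negative being the lower, and not ranked at 1.0 kcal/mol or less apart. At B3LYP/def2-SVP the dimethylcarbamoyl member shows a reaction energy of -22.5 kcal/mol, the 1,3-dioxolan-2-yl member one of -26.1 kcal/mol; the two differ by 3.6 kcal/mol, with the 1,3-dioxolan-2-yl member the lower. The dimethylcarbamoyl member's reaction energy at B3LYP-D3(BJ)/def2-SVP amounts to -18.6 kcal/mol, the 1,3-dioxolan-2-yl member's to -23.7 kcal/mol: the 1,3-dioxolan-2-yl member is lower in reaction energy by 5.1 kcal/mol. The difference, the 1,3-dioxolan-2-yl member's reaction energy less the dimethylcarbamoyl member's, is itself a reaction energy: that of a formal exchange, the 1,3-dioxolan-2-yl member's reaction run forwards and the dimethylcarbamoyl member's run backwards. As the level changes, the dimethylcarbamoyl member's reaction energy shifts by +3.9 kcal/mol, the 1,3-dioxolan-2-yl member's by +2.4 kcal/mol; the difference was -3.6 kcal/mol and becomes -5.1 kcal/mol: a change of 1.5 kcal/mol. Within the class (135 counted pairs from 108 reactions), by size, reaction energies shift by 2.8 kcal/mol in the median and differences change by 0.5 kcal/mol; eight in ten differences change by no more than 0.9 kcal/mol; for the 73 pairs that can be ranked at B3LYP/def2-SVP, the ranking at B3LYP-D3(BJ)/def2-SVP is the same in 49, reversed in none and too close to call in 24; this pair was itself counted for the class. For a pair of the class that was not counted, no correction is applied: the difference at B3LYP/def2-SVP is taken over at B3LYP-D3(BJ)/def2-SVP, and eight times out of ten that misses by 0.9 kcal/mol or less; the ranking is kept in 49 of 73 ranked pairs; one reaction energy alone shifts by 2.8 kcal/mol in the median, at least double the 0.5 kcal/mol of a difference; agreement between the two settings is counted; the accuracy of either level is a separate matter. The rule, applied to this pair, misses by 1.5 kcal/mol, outside the 0.9 kcal/mol allowed; the 1,3-dioxolan-2-yl member stays the lower member, at B3LYP/def2-SVP and at B3LYP-D3(BJ)/def2-SVP.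

How often such an estimate holds was counted on some computed cases of the class; for further cases it may hold less often.

The reaction energies are better taken from ωB97M-V/def2-TZVP, which on the same geometries gives -30.2 kcal/mol for the dimethylcarbamoyl member and -35.3 kcal/mol for the 1,3-dioxolan-2-yl member.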